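`CC[C:3](C)=[N+:9]=[N-:6].COCC[C:8]#[CH:1]`

Two bonds have to be made, C3-C1 and N6-C8, in this reaction: `CC[C:3](C)=[N+:9]=[N-:6].COCC[C:8]#[CH:1]>>CC[C@:3]1(C)[N:9]=[N:6][C:8](CCOC)=[CH:1]1`. Nothing is drawn as breaking outright. I take the partners one at a time. In `CC[C:3](C)=[N+:9]=[N-:6]`, C3 carries an ethyl group and a methyl group. C3 is double-bonded to N9, and N9 is double-bonded to N6. N9 bears the positive formal charge and N6 the negative one. So the chain C3, N9, N6 offers its two ends, C3 and N6. In `[CH:1]#[C:8]CCOC`, C8 carries the methoxyethyl chain and C1 is the terminal carbon with its hydrogen. The triple bond joins them. The drawing pairs C3 with C1 and N6 with C8. That puts the methoxyethyl chain on C8, right beside N6.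

I commit to the rest of the bookkeeping. C3-N9 drops to a single bond. C1-C8 drops to a double bond. The product is `CC[C@@:3]1(C)[CH:1]=[C:8](CCOC)[N:6]=[N:9]1`. Its ring has five atoms: C3, N9, N6, C8 and C1. Two double bonds stand in that ring, one between N9 and N6, one between C8 and C1. C3 now holds the ethyl group, the methyl group, N9 and C1. C1 keeps its hydrogen. C8 keeps its chain. The formal charges are gone. The step drawn here, read from left to right, is a 1,3-dipolar cycloaddition of a diazo compound to an alkyne.

What I still lack is the energy and the place of the transition state. Now I walk the path. My terms come next: the setting, unless another is named: electronic energy, B3LYP-D3(BJ)/def2-SVP, the gas phase, with a barrier measured from the complex of the two partners. Also, bond orders are Wiberg bond orders in the IAO basis. I look at the pairs C3 and C1, N6 and C8. 1% of the way along the stretch of the path in which the bonds change, the electronic energy at B3LYP-D3(BJ)/def2-SVP in the gas phase lies 8.6 kcal/mol above the complex of the two partners; C3-C1 measures 2.58 Å (bond order 0.06), N6-C8 measures 2.68 Å (0.05).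

Where does the transition state lie? The transition state comes at 29% of the stretch of the path in which the bonds change. How high does it stand? The calculation gives a barrier that comes to 14.5 kcal/mol above the complex of the two partners, in electronic energy at B3LYP-D3(BJ)/def2-SVP in the gas phase. Beside it stands a barrier that comes to 16.1 kcal/mol above the complex of the two partners, in electronic energy at ωB97M-V/def2-TZVP//B3LYP-D3(BJ)/def2-SVP in the gas phase. How far have the forming bonds come at that saddle point? Early or late is judged here by the bond orders: on average the two forming bonds have come 25% of their way at the transition state (early under 40%, late over 60%), which makes it early; the place on the way, in per cent of the stretch, is a second measure. The path runs in one stage.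

Back to C3-C1 and N6-C8. 96% of the way along the stretch of the path in which the bonds change, the electronic energy at B3LYP-D3(BJ)/def2-SVP in the gas phase lies 36.6 kcal/mol below the complex of the two partners; C3-C1 measures 1.56 Å (bond order 0.97), N6-C8 measures 1.59 Å (0.95). The path goes on beyond the point at 96% of that stretch: the energy there is still 14.8 kcal/mol above the minimum at the product end of the path. I close with a reaction energy that comes to -51.4 kcal/mol between the minima at the two ends of the path, in electronic energy at B3LYP-D3(BJ)/def2-SVP in the gas phase.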